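`C/[N+:5]([CH2-:9])=[CH:4]/C.FC(F)(F)[CH:6]=[CH2:3]>>C[N:5]1[CH2:9][CH2:3][C@H:6](C(F)(F)F)[C@@H:4]1C`

`C/[N+:5]([CH2-:9])=[CH:4]/[C:7](C)=O.FC(F)(F)[CH:6]=[CH2:3]>>C[N:5]1[CH2:9][CH2:3][C@@H:6](C(F)(F)F)[C@H:4]1[C:7](C)=O`

The two reactions shown share their class: either one, taken from left to right as drawn, is a 1,3-dipolar cycloaddition of an azomethine ylide to an alkene.

Both members share the alkene, whose double bond joins C3 to C6 and whose C6 carries a trifluoromethyl group, and both share the core of the ylide: C9 as a methylene end with a formal negative charge, N5 with a formal positive charge, and C4 double-bonded to N5. On the left-hand side of each reaction stand these two separate molecules; on the right-hand side stands one molecule, built on a ring of five atoms, with N5, C9, C3, C6 and C4 in that order around it. The right-hand side has two bonds that the left-hand side lacks: C4-C6 forms and C9-C3 forms. C6-C3 drops to a single bond, the double bond between C4 and N5 is a single bond in the ring, and the formal charges on N5 and C9 are gone. No pair of bonded atoms is parted. The one group changed is the substituent on C4: the methyl member has a methyl group there, and the acetyl member has an acetyl group, bonded through its carbonyl carbon C7. On both sides of each reaction this group sits directly on C4, an atom whose bonds change; in the ring, C4 holds the new bond to C6.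

The four reaction energies are electronic energies, computed for the gas phase; lower means further towards the negative; at 1.0 kcal/mol or less apart, two reaction energies are too close to call; one definition serves both members: right-hand side less left-hand side, taken between the separate, relaxed molecules of the two sides; the four numbers rest on the structures optimised at B3LYP-D3(BJ)/def2-SVP. At B3LYP/def2-SVP, -62.9 kcal/mol is computed as the reaction energy of the methyl member, -45.2 kcal/mol as that of the acetyl member; the methyl member's reaction energy is the lower of the two, by 17.7 kcal/mol. Taken at B3LYP-D3(BJ)/def2-SVP, the reaction energy is -70.1 kcal/mol in the methyl member's case and -54.0 kcal/mol in the acetyl member's: a difference of 16.1 kcal/mol, and the methyl member lies lower. Subtracting the methyl member's reaction energy from the acetyl member's gives the energy of a formal exchange: the acetyl member's reaction forwards, the methyl member's backwards. Between B3LYP/def2-SVP and B3LYP-D3(BJ)/def2-SVP the shifts in reaction energy are -7.2 kcal/mol for the methyl member, -8.8 kcal/mol for the acetyl member; the difference was +17.7 kcal/mol and becomes +16.1 kcal/mol: a change of 1.6 kcal/mol. In this class, where 381 pairs of 354 reactions are counted, 0.7 kcal/mol is the median size of a difference's change, 7.8 kcal/mol that of a reaction energy's shift; in eight pairs out of ten the change is 1.3 kcal/mol or less; for the 302 pairs that can be ranked at B3LYP/def2-SVP, the ranking at B3LYP-D3(BJ)/def2-SVP is the same in 269, reversed in 2 and too close to call in 31; this pair was itself counted. If the pair is a new one of this class, take the difference as it stands at B3LYP/def2-SVP and use that value at B3LYP-D3(BJ)/def2-SVP: eight pairs out of ten stay within 1.3 kcal/mol; in 269 of the 302 ranked pairs the lower member stays the same; single reaction energies are shifted at least twice as much, 7.8 kcal/mol against 0.7 kcal/mol in the median; the accuracy of either level is not what these counts test. This pair: a change of 1.6 kcal/mol in the difference, outside the 1.3 kcal/mol that covers eight pairs in ten; the methyl member stays the lower member, at B3LYP/def2-SVP and at B3LYP-D3(BJ)/def2-SVP.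

How often such an estimate holds was counted on some computed cases of the class; for further cases it may hold less often.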